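What did the forecaster have to go on? Only the drawn reactant `C/[CH:2]=[CH:5]\[CH2:8][O:3]/[CH:9]=[CH:1]/C1OCCO1`, the drawn product `C[C@@H:2]([CH:5]=[CH2:8])[C@H:1](C1OCCO1)[CH:9]=[O:3]`, and the list of bonds that change. It had no geometry, no energy and no bond order of any structure along the way.

The drawings themselves say this. C8 is bonded to O3, and O3 is bonded to C9. C9 carries a double bond to C1, and C1 bears the dioxolane ring, which has five atoms as drawn. At the other end, C8 is joined to C5, C5 carries a double bond to C2, and C2 bears a methyl group. In the product C1-C2 is a new bond, and O3-C8 is lost. C9-O3 rises to a double bond, and so does C8-C5. C1-C9 drops to a single bond, and C5-C2 does likewise. The ether oxygen ends as the oxygen of an aldehyde.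

The forecaster reasoned that the carbon-oxygen bond would give way while the carbon-carbon bond closes, in a chair of the six reacting atoms. It expected the cis methyl group on C2 to take a pseudoaxial place and to cost some energy. The forecaster thought that the two oxygens of the dioxolane would draw electron density from C1 and make it less ready to attack C2. Both groups should, in the forecaster's view, push the closing bond outward and nudge the barrier above that of the parent rearrangement. The breaking bond was expected to be clearly stretched but not severed. The forecaster concluded that the transition state would be neither early nor late but central.

What has to be known first? The shape of the saddle point: in the calculation the reacting atoms form a ring of six, a chair. How wide is the gap that must close? The optimised structure has C1-C2 at 2.40 Å at the transition state, against C1-C2 at 1.56 Å at the product end of the path. On this distance, the blind forecast of 2.30 Å for C1-C2 at the transition state came out 0.10 Å too short, which counts as a hit.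

And how long has the ether bond become? It starts as O3-C8 at 1.43 Å at the reactant end of the path, and the saddle point shows O3-C8 at 1.97 Å at the transition state. The forecast of 1.95 Å for O3-C8 came out 0.02 Å too short, which counts as a hit.

Lengths are one yardstick; bond orders are another, and they need a definition: by bond order is meant the Wiberg bond order in the IAO basis, by charge the IAO charge, at B3LYP-D3(BJ)/def2-SVP. The saddle point then has C1-C2 with a bond order of 0.28 at the transition state and O3-C8 with a bond order of 0.40. Counted as progress, C1-C2 has covered 29% of the way to its product bond order, while O3-C8 has covered 57% of the way to its product bond order. What of the four bonds that only shift their order? The computed values are C9-O3 with a bond order of 1.41, C8-C5 with a bond order of 1.41 and C1-C9 with a bond order of 1.48. The remaining one is C5-C2 with a bond order of 1.50. Does any charge move on the oxygen? There the calculation finds O3 with a charge of -0.33 e at the reactant end of the path and O3 with a charge of -0.42 e at the transition state. Is there a pause anywhere on the way? In the computed path, the path has a single stage, and along the path O3-C8 changes before C1-C2.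

Where on the path does the saddle point stand? For the pair of bonds, the two forming and breaking bonds have made 43% of their change in bond order on average at the transition state. As to its position, the blind forecast that the transition state would be central holds: the saddle point is central.

The energies remain, and they need a convention before any of them means something: unless something else is named, an energy here is an electronic energy at ωB97M-V/def2-TZVP on geometries from B3LYP-D3(BJ)/def2-SVP in the gas phase, and a barrier is counted from the minimum at the reactant end of the path. What lies at the far end? The product side comes with a -16.0 kcal/mol reaction energy in electronic energy between the minima at the two ends of the path at ωB97M-V/def2-TZVP//B3LYP-D3(BJ)/def2-SVP in the gas phase. How high is the climb to the chair? It comes out as a 31.7 kcal/mol barrier in electronic energy above the minimum at the reactant end of the path at ωB97M-V/def2-TZVP//B3LYP-D3(BJ)/def2-SVP in the gas phase. For that height, the blind forecast of 28.0 kcal/mol for the barrier in electronic energy above the minimum at the reactant end of the path at ωB97M-V/def2-TZVP//B3LYP-D3(BJ)/def2-SVP in the gas phase came out 3.7 kcal/mol too low.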